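Which bonds change between the labelled atoms of this step, and what does its computed barrier come to?

In `C/[N:8]=[N+:7](\C)[N-:1]c1cc(F)cc(F)c1.[CH:5]#[CH:4]>>C[N:8]1[N:7](C)[N:1](c2cc(F)cc(F)c2)[CH:4]=[CH:5]1`, a methyl group sits on the terminal nitrogen N8, a second methyl group sits on the central nitrogen N7, and a phenyl ring with two fluorine atoms, each meta to N1, sits on the other terminal nitrogen N1, while the alkyne carbons C4 and C5 each bear one hydrogen. The step drawn here, read from left to right, is a 1,3-dipolar cycloaddition of an azimine to an alkyne.

The azimine `C/[N:8]=[N+:7](\C)[N-:1]c1cc(F)cc(F)c1` is an open chain of three nitrogens, with a double bond between N8 and N7 and a single bond between N7 and N1. Its formal charges are plus on N7 and minus on N1. The alkyne `[CH:5]#[CH:4]` is ethyne, with a triple bond between C5 and C4. Two bonds form: N8-C5 joins one end of the chain to one alkyne carbon, and N1-C4 joins the other end of the chain to the other alkyne carbon. N8-N7 drops to a single bond, and C5-C4 drops to a double bond. The product `C[N:8]1[CH:5]=[CH:4][N:1](c2cc(F)cc(F)c2)[N:7]1C` is a ring of five atoms and carries no formal charge on N7 or N1. Each of its three nitrogens has three single bonds.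

A solvent model enters by single points alone, on the geometries optimised in the gas phase; each barrier stands above the separated molecules; one level serves throughout, B3LYP-D3(BJ)/def2-SVP, and the energies are electronic. For this step the calculation gives a barrier of 12.5 kcal/mol in the gas phase and of 13.7 kcal/mol in a conductor-like polarizable continuum model of toluene: a change of +1.2 kcal/mol. Taking the 406 counted steps of the class together, the shift of the barrier has +2.0 kcal/mol as its median and +0.8 kcal/mol to +3.3 kcal/mol as the span of eight in ten; this step is one of the counted; it lies within that span. For a further step that belongs to this class, the class's rule gives that step's barrier in the conductor-like model of toluene as the one in the gas phase plus 2.0 kcal/mol; the margin on that is 1.3 kcal/mol, the span's greatest distance from the median; the margin is as wide as the shift scatters in the class and says nothing of a model's accuracy; at 1.3 kcal/mol the margin is over half of the median's 2.0 kcal/mol: the rule says which way the barrier shifts rather than how far. With this step's own numbers the rule reads 12.5 kcal/mol plus 2.0 kcal/mol, or 14.5 kcal/mol; in the conductor-like model of toluene the calculation finds 13.7 kcal/mol; the gap, 0.8 kcal/mol, lies inside the margin; the barrier in the gas phase, left as it is, lies 1.2 kcal/mol from the value computed in the conductor-like model of toluene.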